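Take the drawing as the one thing given, and begin at the reactant end of the path, with each bond as it stands on the left of the arrow: `[CH:1]#[N+:5][NH-:2].CCO[CH:9]=[C:3](C)C>>CCO[C@@H:9]1[NH:2][N:5]=[CH:1][C:3]1(C)C`. The step drawn here, read from left to right, is a 1,3-dipolar cycloaddition of a nitrile imine to an alkene.

Read the left side with care. In `[CH:1]#[N+:5][NH-:2]`, C1 carries one hydrogen and is triple-bonded to N5, which bears the formal positive charge. N5 is joined to N2, which carries one hydrogen and the formal negative charge. In `CCO[CH:9]=[C:3](C)C`, C9 carries the ethoxy group and one hydrogen and is double-bonded to C3, which carries two methyl groups. Now the right side: `CCO[C@@H:9]1[NH:2][N:5]=[CH:1][C:3]1(C)C` holds a ring of five atoms, made up of C1, N5, N2, C9 and C3. The ethoxy group stays on C9, the two methyl groups stay on C3, and C9 is drawn as a stereocentre. Two bonds form, C1-C3 and N2-C9. C3-C9 drops to a single bond, and C1-N5 is drawn triple on the left and double on the right.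

The drawing gives atoms and links; heights, distances and sequence have to come from the calculation. The setting, unless another is named: electronic energy, B3LYP-D3(BJ)/def2-SVP, the gas phase, with a barrier measured from the complex of the two partners. By bond order is meant the Wiberg bond order in the IAO basis, by charge the IAO charge.

How far apart are C1 and C3, and N2 and C9, near the start of the stretch in which these bonds change? 3% into the stretch of the path in which the bonds change, the electronic energy at B3LYP-D3(BJ)/def2-SVP in the gas phase stands at 8.2 kcal/mol above the complex of the two partners; C1-C3 is 2.51 Å long (bond order 0.08), N2-C9 is 2.89 Å long (0.04).

Where does the transition state lie? The transition state is reached at 24% of the stretch of the path in which the bonds change.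

How high is it? The calculation gives a barrier of 11.7 kcal/mol in electronic energy above the complex of the two partners at B3LYP-D3(BJ)/def2-SVP in the gas phase. Beside it stands a barrier of 14.2 kcal/mol in electronic energy above the complex of the two partners at ωB97M-V/def2-TZVP//B3LYP-D3(BJ)/def2-SVP in the gas phase.

Attention goes next to the pair of new bonds, C1-C3 and N2-C9. Which of the two has come further at the transition state? At the transition state, C1-C3 is further along than N2-C9.

Do these two bonds change together or one after the other? Along the path C1-C3 changes before N2-C9.

How far along the stretch must one go to find each of them half changed? C1-C3 is half changed at 33% of the stretch of the path in which the bonds change, and N2-C9 is half changed at 61% of that stretch. The path has a single stage.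

Further along the stretch, how long are C1-C3 and N2-C9? 75% into the stretch of the path in which the bonds change, the electronic energy at B3LYP-D3(BJ)/def2-SVP in the gas phase stands at 17.3 kcal/mol below the complex of the two partners; C1-C3 is 1.56 Å long (bond order 0.92), N2-C9 is 2.09 Å long (0.64). The path goes on beyond the point at 75% of that stretch: the energy there is still 37.6 kcal/mol above the minimum at the product end of the path. The step has a reaction energy that comes to -54.9 kcal/mol in electronic energy between the minima at the two ends of the path at B3LYP-D3(BJ)/def2-SVP in the gas phase.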